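`CC(C)(C)O[C:1]1=[CH:6][CH2:5][CH2:8]1>>CC(C)(C)O[C:1]([CH:6]=[CH2:5])=[CH2:8]`

`N#Cc1cccc([C:1]2=[CH:6][CH2:5][CH2:8]2)c1>>N#Cc1cccc([C:1]([CH:6]=[CH2:5])=[CH2:8])c1`

The two reactions drawn here belong to one class: read from left to right, each is an electrocyclic ring opening of a cyclobutene.

The single change between the two structures is the group on C1. The tert-butoxy member is an enol ether: an oxygen on C1 carries the tert-butyl group. The 3-cyanophenyl member has a benzene ring bonded directly to C1 through one of its ring carbons, with the cyano group meta to that link. Each reactant holds a four-membered carbon ring with one double bond. Going round that ring, C1 is double-bonded to C6, which bears one hydrogen, and C5 and C8 are the two methylene carbons. One bond breaks in both reactions: C5-C8, and the ring opens there. No new pair of atoms becomes bonded. C6-C1 drops to a single bond. C5-C6 rises to a double bond, and C1-C8 rises to a double bond. The changed group therefore sits on a reacting atom, and C1 is bonded to C8, one end of the breaking bond. C1 keeps its three neighbours throughout; it is doubly bonded to C6 in the reactant and to C8 in the product. Each product is an open-chain diene, its two double bonds linked through C1 and C6, with the tert-butoxy or 3-cyanophenyl group on C1.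

Both members' barriers are counted from the reactant at its lowest located minimum; at 1.0 kcal/mol or less a gap counts as too close to call; the barriers are given at B3LYP-D3(BJ)/def2-SVP, in the gas phase, all of them; both kinds of energy are computed on one set of geometries, optimised at B3LYP-D3(BJ)/def2-SVP, with the harmonic frequencies from there; for the free energies every molecule counts as an ideal gas at 1 atm and 298.15 K.

In electronic energy, the tert-butoxy member has a barrier of 36.9 kcal/mol and the 3-cyanophenyl member one of 35.4 kcal/mol; between the two lies a gap of 1.5 kcal/mol, the 3-cyanophenyl member being the lower.

The barriers in free energy are 34.6 kcal/mol for the tert-butoxy member and 33.8 kcal/mol for the 3-cyanophenyl member, a gap of 0.8 kcal/mol: too close to call.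

The barriers move by -2.3 kcal/mol for the tert-butoxy member and by -1.6 kcal/mol for the 3-cyanophenyl member between electronic energy and free energy; taken as the 3-cyanophenyl member's barrier less the tert-butoxy member's, the gap is -1.5 kcal/mol in electronic energy and -0.8 kcal/mol in free energy, a move of 0.7 kcal/mol.

With 177 pairs of 120 reactions of this class counted, a barrier's move has a median size of 1.7 kcal/mol, a gap's move one of 0.4 kcal/mol, and eight of ten gaps move by no more than 0.7 kcal/mol; among the 110 pairs with a called gap in electronic energy the order is the same in free energy for 100, the other way round for none and too close to call for 10; this pair is one of those counted.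

When a further pair of the class is taken up, the gap in free energy is estimated as the gap in electronic energy, plus or minus 0.7 kcal/mol in eight cases of ten; against a gap's 0.4 kcal/mol, a barrier's own median move is 1.7 kcal/mol: twice as much or more; these numbers leave aside how near the harmonic treatment comes to the truth.

Worked on this pair: a move of 0.7 kcal/mol, within the allowance of 0.7 kcal/mol; the 3-cyanophenyl member has the lower barrier in electronic energy; in free energy the two are too close to call.

How often such an estimate holds was counted on some computed cases of the class; for further cases it may hold less often.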